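`C[C:7](=[O:5])/[CH:6]=[CH:2]\[O:1][C:9](=O)c1cccnc1>>C/[C:7]([O:5][C:9](=O)c1cccnc1)=[CH:6]/[CH:2]=[O:1]`

`C[C:7](=[O:5])/[CH:6]=[CH:2]\[O:1][CH:9]=O>>C/[C:7]([O:5][CH:9]=O)=[CH:6]/[CH:2]=[O:1]`

As drawn, from left to right, either reaction is a 1,5-shift of an acyl group between the two oxygens of an enol ester of a 1,3-dicarbonyl compound.

The 3-pyridyl member and the hydrogen member share the same backbone, and I read it from the methyl end. A methyl group sits on the ketone carbon C7, whose carbonyl oxygen is O5. C7 is joined to C6, and C6 is double-bonded to C2. C2 carries O1, the ester oxygen, and O1 is bonded to the acyl carbon C9, which has a carbonyl oxygen of its own. In both reactions the new bond O5-C9 forms and O1-C9 breaks. Along the chain, O5-C7 drops to a single bond, C7-C6 rises to a double bond, C6-C2 drops to a single bond and C2-O1 rises to a double bond. One group differs, and it stands directly on C9, the atom that trades O1 for O5 as its partner. In the 3-pyridyl member that group is a six-membered pyridine ring, with one ring carbon between the point of attachment and the ring nitrogen. In the hydrogen member it is a plain hydrogen. Each product is again an enol ester, with the acyl group now on O5, and C2 is an aldehyde carbon with O1 as its carbonyl oxygen.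

Electronic energy and the level B3LYP-D3(BJ)/def2-SVP hold for every barrier here; a gap is called only where it is larger than 1.0 kcal/mol; a barrier means, for both members, the height above the reactant at its lowest located minimum; one set of geometries, from the gas phase, serves both media. The 3-pyridyl member's barrier stands at 18.9 kcal/mol and the hydrogen member's at 14.5 kcal/mol in the gas phase, a gap of 4.4 kcal/mol with the hydrogen member as the lower. In a conductor-like polarizable continuum model of toluene the calculation gives 18.6 kcal/mol for the 3-pyridyl member and 14.7 kcal/mol for the hydrogen member: the two lie 3.9 kcal/mol apart, and the hydrogen member has the lower barrier. Set against the gas phase, the conductor-like model of toluene moves the 3-pyridyl member's barrier by -0.3 kcal/mol and the hydrogen member's by +0.2 kcal/mol; the gap, the hydrogen member's barrier less the 3-pyridyl member's, goes from -4.4 kcal/mol to -3.9 kcal/mol: a move of 0.5 kcal/mol. Over 311 counted pairs, made of 235 reactions of this class, barriers move by 0.3 kcal/mol in the median, gaps by 0.2 kcal/mol, each taken without its sign; in eight of ten pairs the gap moves by 0.5 kcal/mol at most; of the 175 pairs whose gap is called in the gas phase, the order is kept in the conductor-like model of toluene by 158, turned round by none and too close to call for 17; the count holds this pair too. When a further pair of the class is taken up, the gap in the conductor-like model of toluene is estimated as the gap in the gas phase, plus or minus 0.5 kcal/mol in eight cases of ten; against a gap's 0.2 kcal/mol, a barrier's own median move is 0.3 kcal/mol: more, but not twice as much; these numbers leave aside how near the continuum model comes to the truth. With 0.5 kcal/mol, the move of this pair's gap lies within the 0.5 kcal/mol that eight of ten keep; the order of the two holds, with the hydrogen member the lower in the gas phase as in the conductor-like model of toluene.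

How often such an estimate holds was counted on some computed cases of the class; for further cases it may hold less often.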